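How far along its path does the saddle point of this step lie, and how does it stand among steps of its class?

Let us begin at the reactant end of the path, where no bond has started to change, and read the structures slowly. The reaction as drawn is `COc1cccc([C:7](=[O:8])[N:1](C)[SiH3:3])c1>>COc1cccc(/[C:7]([O:8][SiH3:3])=[N:1]\C)c1`.

As drawn, from left to right, this step is a 1,3-shift of a silyl group from nitrogen to oxygen.

Take the left-hand side atom by atom. The molecule is an amide. C7 is its carbonyl carbon: it holds O8 by a double bond, N1 by a single bond, and a benzene ring by a single bond. N1 has three neighbours: C7, a methyl group and Si3. Si3 is the silicon of the silyl group, and besides N1 it carries three hydrogens. O8 has C7 as its one neighbour. The six-membered ring carries a methoxy group, and one ring carbon stands between the carbon bearing that group and the carbon joined to C7. No atom in the molecule bears a formal charge.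

Now the right-hand side, which has the same atoms joined differently. Si3 is bonded to O8 and still carries its three hydrogens. O8 now has two neighbours, C7 and Si3. C7 holds N1 by a double bond and O8 by a single bond, and the benzene ring remains on it. N1 keeps its methyl group and has C7 as its other neighbour. The product is a silyl imidate, again with no formal charge on any atom.

Set the two sides against each other and four bonds stand out. The Si3-O8 bond forms. The Si3-N1 bond breaks. N1-C7 rises to a double bond. C7-O8 drops to a single bond. That makes one bond formed and one bond broken, with the other two changing order in the same step. The silyl group travels between N1 and O8, two atoms that are both bonded to C7, and C7 keeps the same three neighbours on both sides. The methyl group and the methoxy group are drawn the same on both sides, and no atom outside Si3, N1, C7 and O8 changes a bond.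

Counted from the minimum at the reactant end of the path, the energies are electronic, at B3LYP-D3(BJ)/def2-SVP in the gas phase; how far a bond has come is measured by the share made of its change in Wiberg bond order from end to end of the path.

This step's barrier is 11.2 kcal/mol and its reaction energy +4.8 kcal/mol.

The saddle point has Si3-O8 at 1.91 Å (bond order 0.47) and Si3-N1 at 2.01 Å (bond order 0.47).

At the saddle point the two forming and breaking bonds have come 53% of their way on the mean; its class, 120 steps computed alike, has a median of 51%, with eight of ten from 48% to 55%: this step lies inside that span.

These steps split at their median reaction energy, +4.6 kcal/mol: the less uphill half has its saddle points at a median of 49%, the other half at 52%: 3 points apart, the less uphill half the less far along, but step by step the tie is weak (a correlation of +0.49 between reaction energy and progress; under +0.50): in this class the two halves do not part clearly; this step is of the more uphill half.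

Its class beside two others computed alike, in the order of their median reaction energies; each gives that median and the median of how far the bonds have come at the saddle points: 3,898 steps of the kind a Diels-Alder reaction: -35.0 kcal/mol, 35%; 224 steps of the kind a four-electron ring opening of a 2H-oxete: -27.5 kcal/mol, 48%; this step's own class, 120 steps: +4.6 kcal/mol, 51%.

Within 4 points of the median of this step's class: there lie eight of ten or more of its steps, and so much a next step of the class has to allow for.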